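In the reaction `c1csc([C:2]#[N+:7][O-:5])c1.C[C:4]#[C:8]CO>>C[c:4]1[o:5][n:7][c:2](-c2cccs2)[c:8]1CO`, a thiophene ring sits on C2, a methyl group on C4 and a hydroxymethyl group on C8. As drawn, from left to right, this step is a 1,3-dipolar cycloaddition of a nitrile oxide to an alkyne. To name the molecules, partner A is `[O-:5][N+:7]#[C:2]c1cccs1`, which bears C2, O5 and N7, and partner B is `C[C:4]#[C:8]CO`, which bears C4 and C8. In the drawing, C2 is joined to N7 by a triple bond, N7 carries a positive formal charge, and O5 carries a negative one. C4 and C8 are the two ends of a carbon-carbon triple bond. Two bonds form, C2-C8 and O5-C4, and the product carries a ring of five atoms. Several questions are open. How close have the new partners of each bond come at the saddle point, and how far has each bond changed there? What becomes of the bonds already present? How high is the barrier, and where does the step end?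

The reacting atoms at the saddle point form a ring of five atoms. The optimised structure has lengths of 2.24 Å for C2-C8 and 2.32 Å for O5-C4 at the transition state. For comparison, the path ends with a C2-C8 distance of 1.44 Å at the product end of the path and an O5-C4 distance of 1.35 Å. For the electronic side of the picture, the charges are IAO charges and the bond orders are of Wiberg's kind, in the IAO basis, at B3LYP-D3(BJ)/def2-SVP. In these terms, C2-C8 has covered 21% of the way to its product bond order at the transition state, and O5-C4 has covered 17% of the way to its product bond order. Among the bonds already present, the calculation has N7-O5 with a bond order of 1.42, C2-N7 with a bond order of 2.05 and C8-C4 with a bond order of 2.52. As for the place of this structure on the path, the saddle point is early, and the path has a single stage. The calculation also assigns a synchronicity of 0.89 at the transition state.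

Which pairing of frontier orbitals has the narrower gap? The gap from the HOMO of partner B to the LUMO of partner A at B3LYP-D3(BJ)/def2-SVP, 5.2 eV, is smaller than the gap from the HOMO of partner A to the LUMO of partner B at B3LYP-D3(BJ)/def2-SVP, 7.0 eV.

Now the energies: unless something else is named, barriers are counted from the separated molecules and given in enthalpy, in the gas phase, at ωB97M-V/def2-TZVP//B3LYP-D3(BJ)/def2-SVP. The calculation gives a barrier of 14.4 kcal/mol in enthalpy above the separated molecules at ωB97M-V/def2-TZVP//B3LYP-D3(BJ)/def2-SVP in the gas phase. What does it cost to bend each partner into shape, and what does their interaction return? The 17.8 kcal/mol of electronic energy to distort partner A, the 7.2 kcal/mol of electronic energy to distort partner B and the electronic interaction energy of -14.8 kcal/mol between them add up to the barrier of 10.2 kcal/mol in electronic energy above the separated molecules at B3LYP-D3(BJ)/def2-SVP in the gas phase. The step ends with a reaction energy that comes to -83.5 kcal/mol in enthalpy between the separate, relaxed molecules of the two sides at ωB97M-V/def2-TZVP//B3LYP-D3(BJ)/def2-SVP in the gas phase.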